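The forecaster could see the drawn structures and the bonds that change. It could see no computed energy and no computed length. The reaction as drawn is `[C@@:10](Oc1ccccc1)([NH2+:9][C@@H](C1CC1)CNc1cc(nc2nc(N[C@H](CC#N)c3cc(ccc3)Cl)nn12)C)([O-:7])C.c1c[nH:6][c:11](=[O:4])cc1>>c1(C)cc(n2c(n1)nc(n2)N[C@@H](c1cc(ccc1)Cl)CC#N)NC[C@@H]([NH:9][C@:10]([OH:7])(C)Oc1ccccc1)C1CC1.[OH:4][c:11]1cccc[n:6]1`.

The change drawn is a proton relay through 2-pyridone which converts a zwitterionic tetrahedral adduct into the neutral form.

What can be read off the drawing? In the substrate N9 carries H9 and a positive charge, and N9 is bonded to C10. C10 also bears a methyl group, a phenoxy group and O7, which carries a negative charge. In the pyridone N6 carries H6, and C11 carries the carbonyl oxygen O4. Two bonds form, O7-H6 and H9-O4, and two break, N9-H9 and N6-H6.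

What should the barrier be? The forecaster reasoned that the charge-separated adduct would be poorly stabilised in the gas phase. It expected the alkoxide on C10 to be a very strong base and the ammonium to be a strong acid held close to it. Neutralising these charges should release much energy, and converting the pyridone to its hydroxy tautomer should cost little. The forecaster assumed that closing the ring of contacts would need little movement of the heavy atoms. The forecaster concluded that the step should be strongly downhill, with a low barrier.

What should the transition state look like? The forecaster judged the alkoxide to be the most demanding partner, and it thought the pyridone nitrogen proton fairly acidic. It expected H6 to be shared between N6 and O7, or to stand nearer O7. The forecaster pictured N9-H9 as stretched by a modest amount, and it thought H9 would remain clearly on N9.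

How large is the barrier, then? The source of geometries and energies is a neural network potential, OrbMol v2. Numbers mean gas-phase electronic energy, counted from the starting minimum; at the reactant end the molecules form a single complex. For the step as a whole the calculation returns a reaction energy that comes to -4.5 kcal/mol from the first minimum to the last, where the products remain together as one complex. The height of the saddle point comes out as a 4.5 kcal/mol barrier. The blind guess of 3.0 kcal/mol for the barrier turned out 1.5 kcal/mol too low. The start is one located arrangement of the partners, in one conformer, which need not be the lowest.

Where does H6 stand at the saddle point? The pyridone shows N6-H6 of length 1.05 Å in the path's first minimum. The computed saddle point shows N6-H6 measuring 1.32 Å in the transition structure and O7-H6 measuring 1.18 Å at the saddle point. The forecast of 1.20 Å for O7-H6 was 0.02 Å too long. The neutral adduct carries O7-H6 of length 0.99 Å at the end of the path.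

What do the bond orders add? The bond orders are of Wiberg's kind, by GFN2-xTB. The two bonds to H6 show a bond order of 0.39 for N6-H6 in the transition state and a bond order of 0.48 for O7-H6. The two bonds to H9 show a bond order of 0.66 for N9-H9 and a bond order of 0.22 for H9-O4. The carbon-oxygen bonds show a bond order of 1.14 for C10-O7 and a bond order of 1.37 for O4-C11.

Where does H9 stand? The substrate shows N9-H9 of length 1.05 Å at the reactant end of the path. The second product carries an H9-O4 length of 1.00 Å at the path's end. The saddle point has H9-O4 at 1.44 Å at the saddle point and N9-H9 measuring 1.12 Å at the transition state. The guess of 1.13 Å for N9-H9 came out 0.01 Å too long. The potential approximates ωB97M-V with def2-TZVPD. A shift fitted to DFT on steps of this kind lowered the energy of the saddle point by three tenths of a kcal/mol. Electronic energies contain no zero-point energy, while a hydrogen moves in this step. A hydrogen bond that is not drawn joins a hydrogen on nitrogen of the substrate to O7 at the start.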